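`C=[CH:2][N:3]=[C:4]=O`

The ring where the bonds change has four atoms, C2, N3, C4 and H2, and it belongs to the saddle point of this step: `C=[CH:2][N:3]=[C:4]=O>>C=[C:2]=[N:3][CH:4]=O`.

Reading the two sides: H2 starts on C2 and ends on C4, with N3 between them. So C2-H2 breaks and C4-H2 forms in the same step. C2-N3 rises to a double bond, and N3-C4 drops to a single bond. The methylene end stays attached to C2, and the oxygen stays on C4.

Note for later: the saddle point and the minima on both sides were optimised at B3LYP-D3(BJ)/def2-SVP. Everything else here is a single point on those geometries, taken in this order: B3LYP/def2-SVP, then M06-2X/def2-TZVP, then ωB97M-V/def2-TZVP.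

Open questions for this one saddle point. How high is the barrier at the geometry's own level, and what figure does each single point give? What reaction energy goes with each? By how much does each single-point barrier differ from the first figure?

What follows is electronic energy at B3LYP-D3(BJ)/def2-SVP in the gas phase wherever nothing else is named, with each barrier counted from the minimum at the reactant end of the path.

To begin, moving H2 across the ring costs a barrier of 85.4 kcal/mol in electronic energy above the minimum at the reactant end of the path at B3LYP-D3(BJ)/def2-SVP in the gas phase. The first single point on the same geometries gives a barrier of 85.6 kcal/mol in electronic energy above the minimum at the reactant end of the path at B3LYP/def2-SVP//B3LYP-D3(BJ)/def2-SVP in the gas phase. The second one gives a barrier of 85.9 kcal/mol in electronic energy above the minimum at the reactant end of the path at M06-2X/def2-TZVP//B3LYP-D3(BJ)/def2-SVP in the gas phase. The third one gives a barrier of 83.5 kcal/mol in electronic energy above the minimum at the reactant end of the path at ωB97M-V/def2-TZVP//B3LYP-D3(BJ)/def2-SVP in the gas phase.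

Now the far end of the path, with `C=C=NC=O` set against `C=CN=C=O`. The geometry's own level comes with a reaction energy of 27.8 kcal/mol in electronic energy between the minima at the two ends of the path at B3LYP-D3(BJ)/def2-SVP in the gas phase. Taking the single points in the same order, the first has a reaction energy of 27.8 kcal/mol in electronic energy between the minima at the two ends of the path at B3LYP/def2-SVP//B3LYP-D3(BJ)/def2-SVP in the gas phase. The second has a reaction energy of 25.8 kcal/mol in electronic energy between the minima at the two ends of the path at M06-2X/def2-TZVP//B3LYP-D3(BJ)/def2-SVP in the gas phase. The third has a reaction energy of 24.7 kcal/mol in electronic energy between the minima at the two ends of the path at ωB97M-V/def2-TZVP//B3LYP-D3(BJ)/def2-SVP in the gas phase.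

Back to the barrier for the shifts, one single point at a time. To start with, in electronic energy in the gas phase, the change from B3LYP-D3(BJ)/def2-SVP to B3LYP/def2-SVP//B3LYP-D3(BJ)/def2-SVP moves the barrier, counted from the minimum at the reactant end of the path, by 0.2 kcal/mol, which counts as about the same. Next in line, in electronic energy in the gas phase, the change from B3LYP-D3(BJ)/def2-SVP to M06-2X/def2-TZVP//B3LYP-D3(BJ)/def2-SVP moves the barrier, counted from the minimum at the reactant end of the path, by 0.5 kcal/mol, which counts as about the same. And for the third of them, in electronic energy in the gas phase, the change from B3LYP-D3(BJ)/def2-SVP to ωB97M-V/def2-TZVP//B3LYP-D3(BJ)/def2-SVP lowers the barrier, counted from the minimum at the reactant end of the path, by 1.9 kcal/mol.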